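`C[N+:6](=[CH2:3])[CH-:2]/[C:4](C)=[C:7](/c1ccoc1)[CH3:1]`

The job is to move one hydrogen: H1-C3 has to form and H1-C1 has to break, in `C[N+:6](=[CH2:3])[CH-:2]/[C:4](C)=[C:7](/c1ccoc1)[CH3:1]>>C[N:6]([CH3:3])/[CH:2]=[C:4](/C)[C:7](c1ccoc1)=[CH2:1]`. As drawn, from left to right, this step is a [1,6] shift of hydrogen from a methyl group, cis to the dipole on the far carbon of the vinyl group, to the methylene end of a vinyl azomethine ylide, giving an N-methyl-1-aminodiene.

Start with the left side. N6 carries the positive charge and a methyl group, and it is double-bonded to C3, a methylene carbon. Its other neighbour, C2, carries the negative charge and a single hydrogen. C2 is joined to C4, which bears a methyl group and is double-bonded to C7. C7 holds the furan ring and C1, the methyl carbon that owns H1.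

Now the right side. C3 is a methyl group on a neutral N6, which carries two methyl groups in all. C2 and C4 share a double bond, and C7 holds C1 as a methylene end. In the same step, as drawn, C1-C7 rises to a double bond, C4-C2 rises to a double bond, C7-C4 drops to a single bond and N6-C3 drops to a single bond. The two carbons that trade H1 are linked through the chain C1, C7, C4, C2, N6, C3, and the hydrogen goes from one end of that chain to the other.

The setting, unless another is named: electronic energy, B3LYP-D3(BJ)/def2-SVP, the gas phase, with a barrier measured from the minimum at the reactant end of the path. Throughout, by bond order is meant the Wiberg bond order in the IAO basis. Three things are open here: where the transition state lies, how high the climb is, and how far the bonds have moved at the top.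

Where does the transition state lie on the way? 41% of the stretch of the path in which the bonds change lies before the transition state. The atoms to watch are H1, C1 and C3: at 41% of the stretch of the path in which the bonds change, the electronic energy at B3LYP-D3(BJ)/def2-SVP in the gas phase is 3.5 kcal/mol above the minimum at the reactant end of the path, with H1-C3 at 1.50 Å (bond order 0.36), H1-C1 at 1.28 Å (0.57).

How high is the climb? The calculation gives a 3.5 kcal/mol barrier at B3LYP-D3(BJ)/def2-SVP in the gas phase, in electronic energy, above the minimum at the reactant end of the path. Right beside it stands a 6.3 kcal/mol barrier at ωB97M-V/def2-TZVP//B3LYP-D3(BJ)/def2-SVP in the gas phase, in electronic energy, above the minimum at the reactant end of the path.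

Is the transition state early or late? At the transition state the two forming and breaking bonds stand, on average, at 35% of their change in bond order; under 40% counts as early and over 60% as late, so it is early; the per cent of the stretch measures something else, the place on the way. The path runs in one stage.

Where does H1 stand near the close of that stretch, with respect to C3 and C1? In the calculation, at 99% of the stretch of the path in which the bonds change, the electronic energy at B3LYP-D3(BJ)/def2-SVP in the gas phase is 15.4 kcal/mol below the minimum at the reactant end of the path, with H1-C3 at 1.11 Å (bond order 0.89), H1-C1 at 2.01 Å (0.05). From the point at 99% of that stretch the energy has 6.5 kcal/mol yet to fall to the minimum at the product end of the path. The calculation puts the step at a -21.9 kcal/mol reaction energy at B3LYP-D3(BJ)/def2-SVP in the gas phase, in electronic energy, between the minima at the two ends of the path.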